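`C=[C:8](C/[CH:1]=[C:9](\N)O)[N:3]=O`

The bonds that have to be made and broken join C8 to C1, C9 to N3 and C8 to N3 in `C=[C:8](C/[CH:1]=[C:9](\N)O)[N:3]=O>>C=[C:8]1C[CH:1]1[C:9](N)(O)[N:3]=O`. Sorted by what happens to the bonds, this step stands with steps that start from one molecule, from two public data sets, recomputed alike, in which likewise a carbon-carbon bond forms, a carbon-nitrogen bond forms, a carbon-nitrogen bond breaks and a carbon-carbon double bond becomes a single bond. The class takes in which changing bonds share an atom and leaves out all else in a structure; in size the members go up to 10 non-hydrogen atoms. The reactant is an open chain of five carbon atoms. At one end a terminal methylene group is double-bonded to C8, which also carries a nitroso group through its nitrogen, N3. A methylene carbon links C8 to C1. C1 carries one hydrogen and is double-bonded to C9, and C9, at the other end of the chain, carries an amino group and a hydroxyl group. In the step C8-C1 forms, C9-N3 forms, C8-N3 breaks and C9-C1 drops to a single bond. At the saddle point the reacting atoms C8, C1, C9 and N3 form a ring of four atoms. The product holds a new three-membered carbon ring, made up of C8, C1 and the methylene carbon between them. C8 now bears no nitrogen, C1 bears C9 as a substituent on the ring, and C9 is a saturated carbon that bears N3 beside the amino and hydroxyl groups. The geometries come from B3LYP-D3(BJ)/def2-SVP; the barriers, electronic energies in the gas phase, count from the minimum at the reactant end of the path. Between M06-2X/def2-TZVP and ωB97M-V/def2-TZVP this step's barrier moves by +0.6 kcal/mol: from 70.3 kcal/mol to 70.9 kcal/mol. The class's own record, 182 steps computed alike: a median move of -1.1 kcal/mol, eight of ten from -2.2 kcal/mol to -0.2 kcal/mol: this step lies over the upper end of that span. For a next step computed alike expect the barrier at ωB97M-V/def2-TZVP within 1.1 kcal/mol of its barrier at M06-2X/def2-TZVP plus the class's median: eight of ten or more of the counted steps lay inside. This step's own barriers, 70.3 kcal/mol at M06-2X/def2-TZVP and 70.9 kcal/mol at ωB97M-V/def2-TZVP, differ by 0.6 kcal/mol; with the median added the sum reads 69.2 kcal/mol and misses by 1.7 kcal/mol: outside the allowance; for this one step adding the median widens the miss. This step is one of the 182 steps counted.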